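Which bonds change in `Fc1c(F)c(F)c(/[CH:9]=[S+:8]/[O-:3])c(F)c1F.FC(F)(F)[C:7]#[CH:4]>>Fc1c(F)c(F)c([C@@H:9]2[S:8][O:3][CH:4]=[C:7]2C(F)(F)F)c(F)c1F`, and how high is the barrier?

The step drawn here, read from left to right, is a 1,3-dipolar cycloaddition of a sulfine (a thiocarbonyl oxide) to an alkyne.

Two bonds have to be made, C9-C7 and O3-C4, and neither exists in the reactants. C9-S8 drops to a single bond, and C7-C4, the triple bond of the alkyne, drops to a double bond.

Now take each molecule in turn. In the sulfine, the carbon C9 carries one hydrogen and a pentafluorophenyl group, which is a benzene ring with a fluorine on each of its five free positions. C9 is double-bonded to S8, and S8 is bonded to O3. As drawn, S8 bears a formal positive charge and O3 a formal negative charge. These three atoms, C9, S8 and O3, are the three-atom part of the reaction.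

The alkyne has three carbons. Its terminal carbon, C4, carries one hydrogen, and its inner carbon, C7, carries the trifluoromethyl group. The two ends of the triple bond are therefore different, and the drawn reaction pairs them in one way: C7, the end with the trifluoromethyl group, bonds to C9, and C4, the end with the hydrogen, bonds to O3. Neither the pentafluorophenyl group nor the trifluoromethyl group takes part in any of these bond changes.

At the saddle point the reacting atoms C9, S8, O3, C4 and C7 form a ring of five atoms.

What is new in the product is a five-membered ring made of one sulfur, one oxygen and three carbons. The formal charges on S8 and O3 are gone, and C9 is now a stereocentre.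

Both barriers count from the separated molecules, at B3LYP-D3(BJ)/def2-SVP, with geometries and harmonic frequencies of that level, as ideal gases at 298.15 K and 1 atm each; in this class two molecules meet at the saddle point.

The Gibbs free energy of activation is the electronic barrier plus the changes in zero-point energy and thermal enthalpy, plus the entropy term, which is minus the temperature times the change in entropy.

The barrier goes from 5.3 kcal/mol in electronic energy to 19.0 kcal/mol in free energy: by +13.7 kcal/mol.

The entropy term alone comes to +13.0 kcal/mol: at the saddle point two molecules move as one unit, and free motion has turned into vibration.

615 reactions of the class are counted: their median correction is +13.8 kcal/mol, and four of five run from +12.6 kcal/mol to +15.3 kcal/mol; here it lies inside that range.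

Among these reactions a correction of +13.8 kcal/mol brought the electronic barrier to the one in free energy, within a margin of 1.5 kcal/mol, in at least four cases in five.

This reaction's own sum, 19.1 kcal/mol, misses the computed 19.0 kcal/mol by 0.1 kcal/mol: inside the margin. Oxidised sulfur needs a larger basis than def2-SVP. On the same geometries the more reliable ωB97M-V/def2-TZVP gives this step an electronic barrier of 16.0 kcal/mol.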